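In `c1ccc([C:7]#[N+:8][S-:2])cc1.C[C:9]#[C:1]c1ccco1>>C[c:9]1[c:7](-c2ccccc2)[n:8][s:2][c:1]1-c1ccco1`, two bonds have to be made, C7-C9 and S2-C1, and none has to break. What else does the drawing ask of the atoms? C7-N8 and C9-C1 are triple bonds on the left and ring bonds on the right. C7 bears the phenyl ring, C9 a methyl group and C1 the furan ring, while S2 is bonded to N8 and carries the negative formal charge. C7, N8, S2, C1 and C9 close a five-membered ring in the product.

As drawn, from left to right, this step is a 1,3-dipolar cycloaddition of a nitrile sulfide to an alkyne.

A sceptic wants two things known about this step. How high is its barrier, and how much of that number belongs to the level that produced it? The saddle point and the minima on both sides were optimised at B3LYP-D3(BJ)/def2-SVP, and every other level here is a single point on those geometries.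

Unless the sentence names something else, read every energy as electronic energy at B3LYP-D3(BJ)/def2-SVP in the gas phase and every barrier as measured from the separated molecules.

What does the geometry's own level give? The calculation finds a barrier that comes to 9.9 kcal/mol in electronic energy above the separated molecules at B3LYP-D3(BJ)/def2-SVP in the gas phase. For the whole step it has a -76.2 kcal/mol reaction energy in electronic energy between the separate, relaxed molecules of the two sides at B3LYP-D3(BJ)/def2-SVP in the gas phase.

What happens when the basis set changes and the functional stays? This single point yields a barrier that comes to 12.8 kcal/mol in electronic energy above the separated molecules at B3LYP-D3(BJ)/def2-TZVP//B3LYP-D3(BJ)/def2-SVP in the gas phase. The two sides of the step then stand apart by a -73.4 kcal/mol reaction energy in electronic energy between the separate, relaxed molecules of the two sides at B3LYP-D3(BJ)/def2-TZVP//B3LYP-D3(BJ)/def2-SVP in the gas phase. Set against B3LYP-D3(BJ)/def2-SVP, B3LYP-D3(BJ)/def2-TZVP//B3LYP-D3(BJ)/def2-SVP raises the barrier, counted from the separated molecules, by 2.9 kcal/mol; both barriers are in electronic energy in the gas phase.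

Now keep the first basis set and change the functional. Here the computed saddle point carries a barrier that comes to 9.4 kcal/mol in electronic energy above the separated molecules at PBE0-D3(BJ)/def2-SVP//B3LYP-D3(BJ)/def2-SVP in the gas phase. The same level assigns the step a -86.3 kcal/mol reaction energy in electronic energy between the separate, relaxed molecules of the two sides at PBE0-D3(BJ)/def2-SVP//B3LYP-D3(BJ)/def2-SVP in the gas phase. Set against B3LYP-D3(BJ)/def2-SVP, PBE0-D3(BJ)/def2-SVP//B3LYP-D3(BJ)/def2-SVP moves the barrier, counted from the separated molecules, by 0.5 kcal/mol: the two values count as about the same; both barriers are in electronic energy in the gas phase.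

One level remains, and it changes functional and basis set at once. What number does it put on this saddle point? It returns a barrier that comes to 16.8 kcal/mol in electronic energy above the separated molecules at ωB97X-D/def2-TZVP//B3LYP-D3(BJ)/def2-SVP in the gas phase. For the step as a whole it returns a -80.7 kcal/mol reaction energy in electronic energy between the separate, relaxed molecules of the two sides at ωB97X-D/def2-TZVP//B3LYP-D3(BJ)/def2-SVP in the gas phase. Set against B3LYP-D3(BJ)/def2-SVP, ωB97X-D/def2-TZVP//B3LYP-D3(BJ)/def2-SVP raises the barrier, counted from the separated molecules, by 6.9 kcal/mol; both barriers are in electronic energy in the gas phase.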